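`C[N+:6](=[CH2:5])[CH2-:4].CC/[CH:1]=[CH:2]/C>>CC[C@@H:1]1[CH2:4][N:6](C)[CH2:5][C@H:2]1C`

`C[N+:6](=[CH2:5])[CH2-:4].CO/[CH:1]=[CH:2]/C>>CO[C@H:1]1[CH2:4][N:6](C)[CH2:5][C@@H:2]1C`

One class holds both reactions shown: taken from left to right as drawn, either one is a 1,3-dipolar cycloaddition of an azomethine ylide to an alkene.

The left-hand side of both reactions holds the same azomethine ylide, in which N6 carries a formal positive charge and a double bond to C5, and C4 carries a formal negative charge. Beside it stands an alkene with a double bond between C1 and C2 and a methyl group on C2. The right-hand side of each reaction is one molecule, a five-membered ring of C1, C4, N6, C5 and C2, in which N6 is neutral. The new bonds are C5-C2 and C4-C1. C5-N6 drops to a single bond, C2-C1 drops to a single bond, and both formal charges are gone. The changed group sits on C1, an atom whose bonds change, on both sides of each reaction: an ethyl group in the ethyl member, and a methoxy group, bound through its oxygen, in the methoxy member.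

The same structures, optimised at B3LYP-D3(BJ)/def2-SVP, are used for both kinds of energy, and the harmonic frequencies come from that level; right-hand side less left-hand side, taken between the separate, relaxed molecules of the two sides: that is either member's reaction energy; the four reaction energies are computed at B3LYP-D3(BJ)/def2-SVP for the gas phase; a difference of 1.0 kcal/mol or less is too close to call; above that, the lower reaction energy is the more negative or less positive one; zero-point correction means adding, for each molecule, the energy that its harmonic vibrations keep at absolute zero. The reaction energies in electronic energy are -68.2 kcal/mol (the ethyl member) and -65.1 kcal/mol (the methoxy member): a difference of 3.1 kcal/mol, and the ethyl member lies lower. The ethyl member's reaction energy in the zero-point-corrected energy amounts to -61.9 kcal/mol, the methoxy member's to -59.7 kcal/mol; the difference comes to 2.2 kcal/mol, and the lower value belongs to the ethyl member. On paper, the methoxy member's reaction forwards and the ethyl member's backwards add up to an exchange, whose energy is the methoxy member's reaction energy less the ethyl member's. From electronic energy to the zero-point-corrected energy, +6.3 kcal/mol is the shift of the ethyl member's reaction energy and +5.4 kcal/mol that of the methoxy member's; the difference was +3.1 kcal/mol and becomes +2.2 kcal/mol: a change of 0.9 kcal/mol. In this class, where 603 pairs of 487 reactions are counted, a pair's difference changes by a median of 0.3 kcal/mol, against 5.3 kcal/mol for a reaction energy alone, both as sizes; in eight pairs out of ten the change is 0.7 kcal/mol or less; 488 pairs can be ranked in electronic energy, and in the zero-point-corrected energy the ranking is unchanged in 478, reversed in none and lost, as too close, in 10; this pair is one of the pairs counted for the class. On a further pair from this class, take the difference as it stands in electronic energy and use that value in the zero-point-corrected energy: eight pairs out of ten stay within 0.7 kcal/mol; the ranking is kept in 478 of 488 ranked pairs; for a single reaction energy the median shift is 5.3 kcal/mol: at least twice a difference's 0.3 kcal/mol; agreement between the two settings is counted; the accuracy of the harmonic treatment is a separate matter. This pair's own difference changes by 0.9 kcal/mol between the two settings, outside the rule's 0.7 kcal/mol; the ranking is the same both times: the ethyl member lies lower in electronic energy and in the zero-point-corrected energy.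

How often such an estimate holds was counted on some computed cases of the class; for further cases it may hold less often.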